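Here is the step, and your opening job is to name the bonds that have to be made and broken: `c1(c(S(N)(=O)=O)ccc(c1)N(C[C:5]#[CH:4])Cc1cc2c(nc(nc2cc1)C)O)C(F)(F)F.[N+:7](=[N:8]Cc1ccc(F)cc1)=[N-:9]>>S(=O)(c1c(C(F)(F)F)cc(N(C[c:5]2[cH:4][n:8]([n:7][n:9]2)Cc2ccc(F)cc2)Cc2cc3c(cc2)nc(C)nc3O)cc1)(=O)N`. In kind, the step is a cycloaddition of an azide to a terminal alkyne that gives the 1,4-triazole. What has to be made? C4-N8 and C5-N9 form, each joining a carbon of the alkyne to an outer nitrogen of the azide. What has to be broken? As drawn, no bond breaks: every atom keeps its neighbours. In the reactants C4-C5 is drawn as a triple bond, and N7 sits in the middle of the azide chain, between N8 and N9.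

Now, what sits on the reacting atoms? C4 carries a hydrogen. C5 carries a methylene group, and that methylene is joined to a tertiary amine nitrogen. This nitrogen bears an aryl ring with the sulfonamide and trifluoromethyl groups, and a second methylene on a fused bicyclic ring with hydroxyl and methyl groups. N8 carries the fluorobenzyl group, and N9 is bonded to N7 alone. The product has a new five-membered ring.

That leaves you three questions. How close are the reacting atoms at the saddle point? How far have the bonds changed there? How high does the barrier lie? The energies and structures were computed with OrbMol v2, which is a neural network potential. The potential mimics ωB97M-V with def2-TZVPD. A small network trained on related steps at the potential's target DFT level corrected both geometries and energies.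

Put the two new bonds side by side at the saddle point. Which is the shorter one? C4-N8 at the transition state, 2.10 Å, is shorter than C5-N9, 2.18 Å. Turn to the other side of the arrow, and you find C4-N8 of length 1.35 Å at the end of the path and C5-N9 measuring 1.36 Å at the product end of the path.

Now to the bonds themselves: GFN2-xTB yielded both the charges and the Wiberg bond orders. What do the new bonds look like at the saddle point? The computation shows a bond order of 0.27 for C4-N8 at the saddle point and a bond order of 0.26 for C5-N9. And the alkyne and the azide chain? The optimised structure has a bond order of 2.58 for C4-C5, a bond order of 1.47 for N8-N7 and a bond order of 2.09 for N7-N9.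

So how high is the step? To put a figure on it, note that the measure is gas-phase electronic energy, from the isolated molecules. This step carries a 13.9 kcal/mol barrier. And where does it finish? The calculation arrives at a reaction energy that comes to -78.9 kcal/mol, between the separated, relaxed molecules of both sides. A single starting conformer underlies the barrier.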